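The forecaster's first thought came from this drawing alone: `CCC/[C:2](C)=[S+:9]/[O-:4].[CH:6]#[CH:1]>>CCC[C@:2]1(C)[S:9][O:4][CH:1]=[CH:6]1`. The step drawn here, read from left to right, is a 1,3-dipolar cycloaddition of a sulfine (a thiocarbonyl oxide) to an alkyne. Partner A is `CCC/[C:2](C)=[S+:9]/[O-:4]`, which bears C2, O4 and S9, and partner B is `[CH:6]#[CH:1]`, which bears C1 and C6.

Read the left side as a chemist would. C2 carries a propyl group and a methyl group and sits in a double bond to S9, and S9 carries O4. Sulfur has the formal plus and oxygen the formal minus. Acetylene has nothing on C1 and C6 but hydrogen. Two bonds must form, C2-C6 and O4-C1, and a ring of five atoms closes: C2, S9, O4, C1 and C6. On the right side C2-S9 drops to a single bond, and C6-C1 is drawn as a double bond.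

The forecaster thought of partner A as the dipole, with C2, S9 and O4 as a three-atom unit that would add across the triple bond in one event. It reasoned that this step would trade two pi bonds for two sigma bonds and that a lot of heat would come out. The forecaster judged the carbon-sulfur pi bond to be weak and partner A to be a reactive dipole. It expected the heat release to pull the transition state toward the reactant side. The forecaster assumed that the propyl and methyl groups on C2 would add some cost. It reasoned that the same groups would also push electron density into the dipole and that the two effects would roughly cancel. The forecaster concluded that the heat release and the weak pi bond should keep the barrier down. The forecaster expected the two new bonds to advance at a similar pace on an unactivated alkyne. It expected C2-C6 to be slightly shorter than O4-C1 because the carbon-sulfur pi bond should polarise easily toward the alkyne. The forecaster pictured both forming bonds as long and the transition state as early.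

Now the calculation, and first its terms: unless something else is named, an energy here is an enthalpy at ωB97M-V/def2-TZVP on geometries from B3LYP-D3(BJ)/def2-SVP in the gas phase, and a barrier is counted from the separated molecules. The path has a single stage, and the saddle point has a single imaginary frequency of 475i cm-1.

How high is the hill? The climb comes out as a barrier of 24.8 kcal/mol in enthalpy above the separated molecules at ωB97M-V/def2-TZVP//B3LYP-D3(BJ)/def2-SVP in the gas phase. The blind forecast of 16.0 kcal/mol for the barrier in enthalpy above the separated molecules at ωB97M-V/def2-TZVP//B3LYP-D3(BJ)/def2-SVP in the gas phase came out 8.8 kcal/mol too low. And the whole step? The calculation puts it at a -45.4 kcal/mol reaction energy in enthalpy between the separate, relaxed molecules of the two sides at ωB97M-V/def2-TZVP//B3LYP-D3(BJ)/def2-SVP in the gas phase.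

Next come the distances. On the carbon side, the optimised structure has C2-C6 measuring 2.20 Å at the transition state. The forecast of 2.22 Å for C2-C6 came out 0.02 Å too long, which counts as a hit. On the oxygen side, the same structure has O4-C1 measuring 2.17 Å. The forecast of 2.32 Å for O4-C1 came out 0.15 Å too long, which counts as a hit. For scale, the finished ring has C2-C6 measuring 1.52 Å at the product end of the path and O4-C1 measuring 1.35 Å.

What have the bonds themselves done by this point? Here the yardstick matters: the charges are IAO charges and the bond orders are of Wiberg's kind, in the IAO basis, at B3LYP-D3(BJ)/def2-SVP. The bond order of C2-C6 at the transition state, 0.34, and that of O4-C1, 0.30, are about the same. The old skeleton has C2-S9 with a bond order of 1.29 at the transition state, C6-C1 with a bond order of 2.56 and S9-O4 with a bond order of 1.15.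

Take O4, which starts as O4 with a charge of -0.81 e at the reactant end of the path and arrives as O4 with a charge of -0.71 e at the transition state. On the acetylene side, C1 goes from C1 with a charge of -0.20 e at the reactant end of the path to C1 with a charge of -0.11 e at the transition state. The two partners carry a net charge of -0.01 e on partner A at the transition state and a net charge of 0.01 e on partner B at the transition state.

As for the motion across the saddle, C2-C6 makes up 57% of the stretching of the two forming bonds in the imaginary mode, and O4-C1 makes up 43% of the stretching of the two forming bonds in the imaginary mode. The structure shows a synchronicity of 0.86 at the transition state.

How far along is the step? C2-C6 stands at 34% of its change in bond order at the transition state, and O4-C1 stands at 26% of its change in bond order. On average the two forming bonds stand at 30% of their change in bond order. The blind forecast that the transition state would be early holds: the transition state is early.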